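`C[C:6](=[CH2:4])[C:3](Cl)=[CH2:5].FC[CH:9]=[O:8]`

The bonds of this step change in a ring of six atoms at the saddle point, C4, C6, C3, C5, O8 and C9, in the reaction `C[C:6](=[CH2:4])[C:3](Cl)=[CH2:5].FC[CH:9]=[O:8]>>C[C:6]1=[C:3](Cl)[CH2:5][O:8][C@H:9](CF)[CH2:4]1`. As drawn, from left to right, this step is a hetero-Diels-Alder reaction of a diene with a heterodienophile. The diene `[CH2:4]=[C:6](C)[C:3](=[CH2:5])Cl` carries the chlorine on C3 and the methyl group on C6, and the heterodienophile `[O:8]=[CH:9]CF` carries the fluoromethyl group on C9. Reading the two sides of the arrow, C4-C9 forms and C5-O8 forms. C4-C6 and C3-C5 each drop to a single bond, C6-C3 rises to a double bond, and C9-O8 drops to a single bond. The product `CC1=C(Cl)CO[C@H](CF)C1` is a six-membered ring with one oxygen in it. The transition state is endo.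

The saddle point and the minima on both sides were optimised at B3LYP-D3(BJ)/def2-SVP in the gas phase, and every other level here is a single point on those structures. How high does the saddle point stand at the level of its own geometry? What does each single point give, and how far does each differ from that first value? The discussion concerns this one saddle point and nothing beyond it.

Unless something else is named, barriers are counted from the separated molecules and given in electronic energy, in the gas phase, at B3LYP-D3(BJ)/def2-SVP. On that footing the step has a barrier of 14.2 kcal/mol above the separated molecules, in electronic energy at B3LYP-D3(BJ)/def2-SVP in the gas phase. A single point with the basis set unchanged brings a barrier of 22.1 kcal/mol above the separated molecules, in electronic energy at B3LYP/def2-SVP//B3LYP-D3(BJ)/def2-SVP in the gas phase. Changing the basis set instead yields a barrier of 13.9 kcal/mol above the separated molecules, in electronic energy at B3LYP-D3(BJ)/6-31G(d)//B3LYP-D3(BJ)/def2-SVP in the gas phase. A second functional on the original basis set comes to a barrier of 12.4 kcal/mol above the separated molecules, in electronic energy at PBE0-D3(BJ)/def2-SVP//B3LYP-D3(BJ)/def2-SVP in the gas phase. A further functional on that basis set brings a barrier of 17.8 kcal/mol above the separated molecules, in electronic energy at ωB97X-D/def2-SVP//B3LYP-D3(BJ)/def2-SVP in the gas phase. That functional on another basis set yields a barrier of 20.6 kcal/mol above the separated molecules, in electronic energy at ωB97X-D/6-311+G(d,p)//B3LYP-D3(BJ)/def2-SVP in the gas phase.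

Now the two ends of the step, taken in the same sequence of levels. The level of the geometry assigns a reaction energy of -33.2 kcal/mol between the separate, relaxed molecules of the two sides, in electronic energy at B3LYP-D3(BJ)/def2-SVP in the gas phase. The first single point brings a reaction energy of -28.0 kcal/mol between the separate, relaxed molecules of the two sides, in electronic energy at B3LYP/def2-SVP//B3LYP-D3(BJ)/def2-SVP in the gas phase. The next yields a reaction energy of -33.0 kcal/mol between the separate, relaxed molecules of the two sides, in electronic energy at B3LYP-D3(BJ)/6-31G(d)//B3LYP-D3(BJ)/def2-SVP in the gas phase. The second functional comes to a reaction energy of -41.8 kcal/mol between the separate, relaxed molecules of the two sides, in electronic energy at PBE0-D3(BJ)/def2-SVP//B3LYP-D3(BJ)/def2-SVP in the gas phase. The further functional brings a reaction energy of -38.3 kcal/mol between the separate, relaxed molecules of the two sides, in electronic energy at ωB97X-D/def2-SVP//B3LYP-D3(BJ)/def2-SVP in the gas phase, and on its other basis set it yields a reaction energy of -32.1 kcal/mol between the separate, relaxed molecules of the two sides, in electronic energy at ωB97X-D/6-311+G(d,p)//B3LYP-D3(BJ)/def2-SVP in the gas phase.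

What remains is the distance of each barrier from the value at the geometry's own level. For the first single point, in electronic energy in the gas phase, the change from B3LYP-D3(BJ)/def2-SVP to B3LYP/def2-SVP//B3LYP-D3(BJ)/def2-SVP raises the barrier, counted from the separated molecules, by 7.9 kcal/mol. For the change of basis set, in electronic energy in the gas phase, the change from B3LYP-D3(BJ)/def2-SVP to B3LYP-D3(BJ)/6-31G(d)//B3LYP-D3(BJ)/def2-SVP moves the barrier, counted from the separated molecules, by 0.3 kcal/mol: the two values count as about the same. For the second functional, in electronic energy in the gas phase, the change from B3LYP-D3(BJ)/def2-SVP to PBE0-D3(BJ)/def2-SVP//B3LYP-D3(BJ)/def2-SVP lowers the barrier, counted from the separated molecules, by 1.8 kcal/mol. For the further functional on the original basis set, in electronic energy in the gas phase, the change from B3LYP-D3(BJ)/def2-SVP to ωB97X-D/def2-SVP//B3LYP-D3(BJ)/def2-SVP raises the barrier, counted from the separated molecules, by 3.6 kcal/mol. Finally, on its other basis set, in electronic energy in the gas phase, the change from B3LYP-D3(BJ)/def2-SVP to ωB97X-D/6-311+G(d,p)//B3LYP-D3(BJ)/def2-SVP raises the barrier, counted from the separated molecules, by 6.4 kcal/mol.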